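`CC(=O)[N-:7]/[N+:8](C)=[N:2]/C1CC1.[CH:4]#[CH:3]`

What happens at the atoms when this azimine meets acetylene, and how high is the barrier of the step?

Start with the groups on the reacting atoms as drawn: an acetyl group on N7, a methyl group on N8, a cyclopropyl group on N2, and one hydrogen on each of C3 and C4, in the reaction `CC(=O)[N-:7]/[N+:8](C)=[N:2]/C1CC1.[CH:4]#[CH:3]>>CC(=O)[N:7]1[N:8](C)[N:2](C2CC2)[CH:4]=[CH:3]1`.

The step drawn here, read from left to right, is a 1,3-dipolar cycloaddition of an azimine to an alkyne.

In `CC(=O)[N-:7]/[N+:8](C)=[N:2]/C1CC1` the three nitrogens form a chain. N7 stands at one end and has the formal negative charge, and the carbonyl carbon of its acetyl group is bonded directly to it. N8 stands in the middle and has the formal positive charge. N2 stands at the other end, joined to N8 by a double bond, and the cyclopropyl group is attached to it through one ring carbon. The alkyne `[CH:4]#[CH:3]` has two carbons, C3 and C4, joined by a triple bond.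

The two ends of the nitrogen chain are the atoms that meet the alkyne. N2 bonds to C4, so N2-C4 forms, and N7 bonds to C3, so N7-C3 forms. Two bonds form in the same step. N2-N8 drops to a single bond, and C4-C3 drops to a double bond. The formal charges on N7 and N8 are gone. The product `CC(=O)N1C=CN(C2CC2)N1C` has a new five-membered ring of three nitrogen atoms and two carbon atoms. Each ring nitrogen keeps its group, and each ring carbon keeps its hydrogen.

Counted from the separated molecules: electronic energies, gas phase, geometries from B3LYP-D3(BJ)/def2-SVP throughout.

This step's barrier is 7.8 kcal/mol at B3LYP-D3(BJ)/def2-SVP and 12.5 kcal/mol at B3LYP-D3(BJ)/def2-TZVP: it moves by +4.7 kcal/mol.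

The 255 steps of its class computed alike show +5.2 kcal/mol in the median for that change, eight of ten between +3.7 kcal/mol and +6.3 kcal/mol: this step lies inside that span.

The barrier at B3LYP-D3(BJ)/def2-SVP with the class's median added came within 1.5 kcal/mol of the barrier at B3LYP-D3(BJ)/def2-TZVP in eight of ten or more of these steps: allow for as much on a next step of the class.

On this step itself 7.8 kcal/mol with the median added gives 13.0 kcal/mol, 0.5 kcal/mol from the 12.5 kcal/mol at B3LYP-D3(BJ)/def2-TZVP: within that allowance.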